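Look at the two reactants as drawn before anything else. The first is `CC(C)=[C:2]=[O:4]`: C2 is doubly bonded to O4 on one side and to a carbon that bears two methyl groups on the other. The second is `[H]/N=[CH:8]\[NH2:3]`: C8 carries the hydrogen H8, an imine nitrogen, and the amino nitrogen N3, which in turn carries H3.

What has to change? Compare with the products, `CC(C)=[CH:2][OH:4]` and `N=[C:8]=[NH:3]`. C2-H8 forms and O4-H3 forms. C8-H8 breaks and N3-H3 breaks. In the drawn structures C2-O4 drops to a single bond and N3-C8 rises to a double bond. Count the reacting atoms around: C8, H8, C2, O4, H3 and N3 make a ring of six atoms at the transition state.

What would you expect with the structures alone in front of you? The forecaster reasoned that H8 would go to C2 as a hydride and H3 to O4 as a proton. It reasoned that pulling a hydride off a nonacidic carbon should be the demanding part of the step. The forecaster thought that C2 should accept it well, and that the two nitrogens on C8 would steady the positive character growing there. It expected the bending of the ketene at C2 to add to the cost. From barriers of related double hydrogen transfers to carbonyl groups, the forecaster guessed a value toward the lower side of their range. The forecaster argued that the hydride shift would make O4 basic and the nitrogen fragment acidic, so that the proton should cost little extra. It therefore expected C8-H8 to be clearly stretched at the saddle point, and it expected H3 to sit mostly on N3 at a long distance from O4.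

The saddle point and the energies are the RGD1 data set's: electronic energies at B3LYP-D3/TZVP in the gas phase, each side as the set optimised it, each molecule on its own. The set assigned the saddle point to this reaction with a trained classifier and reports no path followed from it at a DFT level. Bond orders (Wiberg, IAO basis) and IAO charges are ours, at B3LYP-D3(BJ)/def2-SVP on the set's geometries.

How long are the four bonds in the ring? The optimised saddle point has 1.23 Å for C2-H8 and 1.35 Å for O4-H3 and 1.48 Å for C8-H8 and 1.15 Å for N3-H3 at the transition state. For the breaking bond at carbon, the forecast of 1.38 Å for C8-H8 came out 0.10 Å too short, which counts as a hit. The forecast of 1.45 Å for O4-H3 came out 0.10 Å too long, which counts as a hit.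

How far has each bond come? On the hydride side, C8-H8 stands at 66% of its change in bond order, and C2-H8 stands at 64% of its change in bond order. On the proton side, N3-H3 stands at 36% of its change in bond order. Concerning the two bonds that were set against each other, the forecast that C8-H8 would be further along than O4-H3 at the transition state holds: at the transition state, C8-H8 is further along than O4-H3; by the shares of their change, 66% for C8-H8 and 35% for O4-H3. And the ring as a whole? On average the four forming and breaking bonds stand at 50% of their change in bond order, and the saddle point is central.

Now, how high is the climb? The calculation finds a 41.6 kcal/mol barrier above the separate reactants. On this height, the blind forecast of 33.0 kcal/mol for the barrier came out 8.6 kcal/mol too low. Comparing the two sides yields a reaction energy that comes to 2.4 kcal/mol. For the way back you have a 39.2 kcal/mol reverse barrier above the separate products.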